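Student: Given `C(Cl)(c1nc(NC(c2ccc(-[c:1]3[n:2][n:9][c:5](C)[n:10][n:6]3)cc2)=O)nc(C(Cl)(Cl)Cl)n1)(Cl)Cl.[CH:3](OC)=[CH2:7]>>c1cc(C(Nc2nc(nc(n2)C(Cl)(Cl)Cl)C(Cl)(Cl)Cl)=O)ccc1[C@@:1]12[N:2]=[N:9][C@:5](C)([N:10]=[N:6]2)[C@@H:3]([CH2:7]1)OC`, what is the barrier, and how long are C1-C7 and C5-C3 at the saddle point?

Tutor: The forecaster's first thought was that the ring of the substrate would be the electron-poor partner and the methyl vinyl ether the electron-rich one. The forecaster saw the drawings, the bonds that change, the method and the questions, but no number. It reasoned that the oxygen lone pair would push density onto C7 and make it the nucleophilic end of the alkene. The forecaster expected C3 to carry a growing partial positive charge stabilised by the methoxy group. In the forecaster's view the aryl ring on C1 could help accept charge through its amide and the strongly withdrawing triazine with two trichloromethyl groups. The forecaster mistakenly thought that this would make C1 the more electrophilic ring carbon, whereas an acceptor at the end of a diene makes the far end, here C5, the more electrophilic. It judged that the methyl group on C5 would donate electrons and that the C5-C3 pairing would be less polarised in the right sense. So the forecaster expected a clearly asynchronous transition state with C1-C7 the shorter of the two forming bonds and C5-C3 the longer.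

For the barrier, the forecaster argued that the tetrazine ring would offer a low-lying acceptor orbital and need little distortion. It expected the methoxy group to raise the donor level of the alkene and the withdrawing aryl substituent to lower the acceptor level. The forecaster reasoned that the methyl group would add a small penalty. The forecaster expected dispersion attraction between the partners to help the electronic energy in the gas phase. The forecaster concluded with one figure for the barrier and one length for each new bond.

Now to the calculation. The reaction is a cycloaddition of an alkene to a tetrazine, as far as the bicycle that still holds nitrogen. In the drawn product C1 and C7 are bonded, C5 and C3 are bonded, and C7-C3 becomes single. N9-N2 rises to a double bond, and so does N6-N10.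

A neural network potential named OrbMol v2 yielded both geometries and energies. The potential was trained to match ωB97M-V/def2-TZVPD. Geometries and energies both carry a correction from a small network taught on related steps at the potential's target DFT level. Barriers count from the separated molecules, in gas-phase electronic energy.

How high is the climb? The computation shows a 15.3 kcal/mol barrier, and the blind guess of 9.0 kcal/mol for the barrier was 6.3 kcal/mol too low. Set the product beside the reactants and there is an energy of reaction of -16.9 kcal/mol, between the separate, relaxed molecules of both sides. The barrier belongs to one starting conformer.

Next come the bonds. GFN2-xTB supplied charges and Wiberg bond orders. The ring around C1 shows N2-C1 with a bond order of 1.17 at the saddle point and C1-N6 with a bond order of 1.19. Around C5 stand C5-N9 with a bond order of 1.24 and C5-N10 with a bond order of 1.24. The nitrogen pairs have N9-N2 with a bond order of 1.56 and N6-N10 with a bond order of 1.54. The former double bond of the ether shows C7-C3 with a bond order of 1.42. The new bonds carry C1-C7 with a bond order of 0.41 and C5-C3 with a bond order of 0.26.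

For scale, the product has a C1-C7 separation of 1.55 Å at the product end and C5-C3 measuring 1.56 Å at the product end of the path. The computed saddle point has C1-C7 of length 2.00 Å at the saddle point, and the forecast of 2.10 Å for C1-C7 lay 0.10 Å too long. The other new bond shows C5-C3 of length 2.20 Å at the transition state, and the guess of 2.50 Å for C5-C3 turned out 0.30 Å too long.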